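`C[N-:5][N+:7]#[C:8]C(F)(F)F.C[C:9](C)=[CH2:2]>>C[N:5]1[N:7]=[C:8](C(F)(F)F)[CH2:2][C:9]1(C)C`

`C[N-:5][N+:7]#[C:8]C(F)(F)F.C[C:9]([N+](=O)[O-])=[CH2:2]>>C[N:5]1[N:7]=[C:8](C(F)(F)F)[CH2:2][C@@:9]1(C)[N+](=O)[O-]`

The two reactions shown share their class: either one, taken from left to right as drawn, is a 1,3-dipolar cycloaddition of a nitrile imine to an alkene.

One swap separates the two: the methyl member has two methyl groups on C9 of the alkene, and in the nitro member one of those methyl groups is replaced by a nitro group. Left-hand side of each member: the nitrile imine, with a methyl group and a formal negative charge on N5, a formal positive charge on N7 and a trifluoromethyl group on C8, plus the alkene, whose methylene end C2 is double-bonded to C9. Right-hand side of each member: one molecule, a five-membered ring running N5, N7, C8, C2, C9. New on the right-hand side in both: C8-C2 and N5-C9, two bonds that form and close the ring. C2-C9 drops to a single bond. C8-N7 is triple on the left-hand side and double on the right-hand side. The formal charges on N5 and N7 are gone. The swapped group sits directly on C9, an atom whose bonds change, on both sides of each reaction. On the right-hand side, C9 carries it as a ring atom bonded to N5 and C2.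

Lower means further towards the negative; at 1.0 kcal/mol or less apart, two reaction energies are too close to call; either member's reaction energy is a difference between the separate, relaxed molecules of the two sides: right-hand side less left-hand side; the four reaction energies are computed at B3LYP-D3(BJ)/def2-SVP for the gas phase; structures are not part of the comparison: reactants and products are those of B3LYP-D3(BJ)/def2-SVP, and so are the harmonic frequencies; in the free energies the temperature is 298.15 K and each molecule is an ideal gas at 1 atm; a product that is one molecule has less free motion than the two reactants had, and only the free energy counts that loss of entropy.

In electronic energy the methyl member shows a reaction energy of -70.1 kcal/mol, the nitro member one of -71.4 kcal/mol; the difference comes to 1.3 kcal/mol, and the lower value belongs to the nitro member.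

The methyl member's reaction energy in free energy amounts to -50.5 kcal/mol, the nitro member's to -50.8 kcal/mol: a difference of 0.3 kcal/mol, too close to call.

The nitro member's reaction energy less the methyl member's equals the energy of an exchange on paper, in which the nitro member's reaction runs forwards and the methyl member's backwards.

On going from electronic energy to free energy the reaction energy of the methyl member shifts by +19.6 kcal/mol, the one of the nitro member by +20.6 kcal/mol; with its sign, the difference is -1.3 kcal/mol before and -0.3 kcal/mol after the change, 1.0 kcal/mol apart.

In this class, where 149 pairs of 178 reactions are counted, this change of the kind of energy shifts a reaction energy by 19.2 kcal/mol and the difference within a pair by 0.4 kcal/mol, median sizes; in eight pairs out of ten the difference changes by at most 0.8 kcal/mol; ranking is possible in electronic energy for 101 pairs: in free energy the ranking comes out the same in 93, opposite in none, too close to call in 8; this pair is part of that count.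

Looking ahead to the next pair of this class, take the difference as it stands in electronic energy and use that value in free energy: eight pairs out of ten stay within 0.8 kcal/mol; of the 101 ranked pairs the ranking survives in 93; for a single reaction energy the median shift is 19.2 kcal/mol, two times the difference's 0.4 kcal/mol or more; the accuracy of the harmonic treatment is not what these counts test.

This pair's own difference changes by 1.0 kcal/mol between the two settings, outside the rule's 0.8 kcal/mol; the nitro member lies lower in electronic energy, while in free energy no lower member can be named.

How often such an estimate holds was counted on some computed cases of the class; for further cases it may hold less often.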